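`C=C/[CH:1]=[N+:4](/C)[O-:9].FC[C:7]#[CH:8]>>C=C[C@@H:1]1[N:4](C)[O:9][CH:8]=[C:7]1CF`

`C=C/[CH:1]=[N+:4](/C)[O-:9].FC(F)C[C:7]#[CH:8]>>C=C[C@H:1]1[N:4](C)[O:9][CH:8]=[C:7]1CC(F)F`

As drawn, from left to right, either reaction is a 1,3-dipolar cycloaddition of a nitrone to an alkyne.

The fluoro member and the difluoromethyl member share one nitrone: a three-atom chain of C1, N4 and O9, with a double bond between C1 and N4, a positive charge on N4 and a negative charge on O9. N4 carries a methyl group, and C1 carries a hydrogen and a vinyl group. The partner in each member is a terminal alkyne, with C8 as the end carbon bearing a hydrogen and C7 as the inner carbon. The bond changes are common to both members: C1-C7 forms and O9-C8 forms, C1-N4 drops to a single bond, and C7-C8 drops to a double bond. No bond breaks outright, and no atom leaves. The one change lies in the side chain on C7, which starts with a methylene carbon. In the fluoro member this carbon bears a fluorine atom; in the difluoromethyl member it bears a difluoromethyl group in that place. Either group thus stands one carbon away from C7, an atom that takes a new bond. Each product is an uncharged five-membered ring of C1, N4, O9, C8 and C7, keeping the vinyl group on C1, the methyl group on N4 and the side chain on C7.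

Electronic energy and the level B3LYP-D3(BJ)/def2-SVP hold for every barrier here; one set of geometries, from the gas phase, serves both media; for either member a barrier is the height above the separated molecules; two barriers that lie 1.0 kcal/mol or less apart count as too close to call.

The fluoro member's barrier stands at 6.9 kcal/mol and the difluoromethyl member's at 8.8 kcal/mol in the gas phase: the two lie 1.9 kcal/mol apart, and the fluoro member has the lower barrier.

In a conductor-like polarizable continuum model of toluene one finds a barrier of 9.6 kcal/mol for the fluoro member and of 11.6 kcal/mol for the difluoromethyl member; the gap is 2.0 kcal/mol, and the lower barrier is the fluoro member's.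

The fluoro member's barrier moves by +2.7 kcal/mol from the gas phase to the conductor-like model of toluene, the difluoromethyl member's by +2.8 kcal/mol; taken as the difluoromethyl member's barrier less the fluoro member's, the gap is +1.9 kcal/mol in the gas phase and +2.0 kcal/mol in the conductor-like model of toluene, a move of 0.1 kcal/mol.

Over 266 counted pairs, made of 274 reactions of this class, a gap moves by 0.2 kcal/mol in the median where a barrier moves by 2.2 kcal/mol (sizes alone), and by 0.4 kcal/mol or less in eight pairs of ten; counted over the 183 pairs whose gap is called in the gas phase: the same order in the conductor-like model of toluene in 173, the other order in none, too close to call in 10; this pair is among those counted.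

As for a further pair of this class, the gap in the conductor-like model of toluene is estimated as the gap in the gas phase, plus or minus 0.4 kcal/mol in eight cases of ten; a single barrier is another matter: its median move, 2.2 kcal/mol, is at least twice the gap's, 0.2 kcal/mol; how true the continuum model is lies outside these numbers.

This pair's own move of the gap, 0.1 kcal/mol, lies within the 0.4 kcal/mol of eight in ten; the order of the two holds, with the fluoro member the lower in the gas phase as in the conductor-like model of toluene.

How often such an estimate holds was counted on some computed cases of the class; for further cases it may hold less often.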